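Exam question: for the step `c1c(c2c(s1)c(c(s2)C(O)=O)C)[C:5]#[CH:6].c1c(ccc([N:9]=[N+:4]=[N-:8])c1)OC>>O=C(c1sc2c(csc2c1C)-[c:5]1[cH:6][n:9](-c2ccc(cc2)OC)[n:4][n:8]1)O`, which bonds change, what does the transition state look like, and how high is the barrier?

Which of the two new contacts, C6-N9 or C5-N8, is the shorter one at the saddle point?

Answer. Read left to right, the step is a cycloaddition of an azide to a terminal alkyne that gives the 1,4-triazole.

The substrate carries its alkyne on a ring carbon of two fused thiophene rings. C5 is the inner alkyne carbon, bonded to that ring, and C6 is the terminal carbon, which bears one hydrogen. A methyl group and a carboxylic acid group sit on the other thiophene ring. In the anisyl azide the three nitrogens form a chain: N9 is bonded to the anisyl ring, N4 is the central atom with a formal positive charge, and N8 is the terminal atom with a formal negative charge. The methoxy group stands para to N9 on the anisyl ring.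

Comparing the two drawn sides, C6-N9 forms and C5-N8 forms. The hydrogen-bearing carbon thus pairs with the nitrogen that carries the anisyl ring, and the carbon that carries the fused rings pairs with the terminal nitrogen. C6-C5, the triple bond of the substrate, remains as a ring bond in the product. N9-N4 and N4-N8, both drawn double in the azide, remain as ring bonds too. The triazole ring of the product has five members, three of them nitrogen.

What is open is the shape of the saddle point between these two sides, and its height. Energies and coordinates were produced by a neural network potential, OrbMol v2. The potential imitates ωB97M-V/def2-TZVPD. A small network trained on similar steps at the potential's target DFT level corrected geometries and energies alike.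

C5-N8 at the saddle point, 2.20 Å, is longer than C6-N9, 2.09 Å. The closed ring has C6-N9 measuring 1.35 Å at the product end and a C5-N8 distance of 1.36 Å at the product end.

GFN2-xTB yielded charges and Wiberg bond orders. What do the new contacts carry at the saddle point? The transition state has a bond order of 0.26 for C6-N9 in the transition state and a bond order of 0.23 for C5-N8. And what of the three bonds that the reactants draw as multiple bonds? The same structure shows a bond order of 2.53 for C6-C5 at the saddle point, a bond order of 1.43 for N9-N4 and a bond order of 2.10 for N4-N8.

How high is the climb to this structure? The zero is the separate molecules, with gas-phase electronic energy. The calculation yields a 19.9 kcal/mol barrier. The barrier is that of one starting conformer.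

And where does the step finish? The balance between the two sides is an energy of reaction of -73.5 kcal/mol between the separated, relaxed molecules of the two sides.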